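`C=[CH:9][N@H+:1](CN)[O-:7]`

Reading the drawing outward from the nitrogen N1, four groups sit on it: a vinyl group attached through its inner carbon C9, an aminomethyl group, one hydrogen and the oxygen O7. The reaction as drawn is `C=[CH:9][N@H+:1](CN)[O-:7]>>C=[CH:9][O:7][NH:1]CN`. A carbon-oxygen bond forms and a carbon-nitrogen bond breaks: this pattern the step shares with the other members of its class, steps that start from one molecule, all from a public data set, all recomputed at one level. In the steps of one class the same bonds change and the same ones share an atom; the members have at most 10 non-hydrogen atoms. The starting molecule is an amine oxide: N1 carries a formal positive charge and O7, bonded to N1 alone, a formal negative charge, and the two cancel over the whole molecule. With four different groups, N1 is a stereocentre as drawn, and the drawing gives it one definite handedness. C9 bears one hydrogen and a double bond to a terminal methylene carbon. The methylene carbon of the aminomethyl group separates N1 from a second nitrogen, an uncharged terminal amino group. In this step N1-C9 breaks and C9-O7 forms, and C9 is the atom the two bonds share. The new C9-O7 bond puts the vinyl group on oxygen in the product, where O7 is bonded to C9 and N1 and carries no formal charge, and N1, neutral too, bears three groups: O7, its hydrogen and the aminomethyl group. Both barriers count from the minimum at the reactant end of the path, at B3LYP-D3(BJ)/def2-SVP in the gas phase, with geometries and harmonic frequencies of that level; in this class one molecule passes through the saddle point. The energy that vibrations keep at absolute zero, the zero-point energy, differs between starting point and saddle point: that difference is added to the electronic barrier. With zero-point energy the barrier of this step reads 27.9 kcal/mol, in electronic energy 29.5 kcal/mol: they differ by the correction, -1.6 kcal/mol. 137 steps counted for the class: a median correction of -2.1 kcal/mol, four in five between -2.7 kcal/mol and -0.9 kcal/mol; this step's correction lies inside that range. For a further step of the class: its electronic barrier less 2.1 kcal/mol, margin 1.2 kcal/mol: enough in at least four of five counted steps. On this step the rule predicts 27.4 kcal/mol, the calculation finds 27.9 kcal/mol, 0.5 kcal/mol away, inside the margin.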